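Let us begin at the reactant end of the path, before any bond has started to change. Here is the reaction as drawn: `CN1[CH2:9][C:8](c2ccccc2Cl)=[C:4](C)[CH2:3]1>>Cn1[cH:9][c:8](-c2ccccc2Cl)[c:4](C)[cH:3]1.[H][H]`. As drawn, from left to right, this step is a loss of dihydrogen from a five-membered ring (a 1,4-elimination across the ring).

What do you have on the left? One molecule, `CC1=C(c2ccccc2Cl)CN(C)C1`: a five-membered ring of one nitrogen and four carbons, with one carbon-carbon double bond in it. And on the right? Two molecules: `Cc1cn(C)cc1-c1ccccc1Cl`, a pyrrole that keeps all five ring atoms, and dihydrogen, `[H][H]`.

Now walk round the ring with me. The ring nitrogen carries a methyl group, and its two ring neighbours are C3 and C9. Each of these is a methylene carbon. C9 holds H9 and C3 holds H3, and these are the two hydrogens that leave; the second hydrogen on each carbon stays, and each of these carbons carries one hydrogen in the product. Next to C9 stands C8, which bears a phenyl ring with a chlorine at its ortho position. Next to C3 stands C4, which bears a methyl group. C8 and C4 are the two ends of the double bond of the reactant.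

Which bonds have to change? Two bonds break, H9-C9 and C3-H3. One bond forms, H9-H3, and it joins the two departing hydrogens into dihydrogen. What happens to the ring carbons? Take the Kekulé drawing of the product: C9-C8 rises to a double bond, C4-C3 rises to a double bond, and C8-C4 drops to a single bond. You can read all of this off the two drawings by following the labels from left to right. The chlorophenyl group on C8, the methyl group on C4 and the methyl group on the nitrogen stay on those same atoms in the product.

How far a bond has come means the share that it has made of its change in Wiberg bond order between the path's two ends; energies are electronic, at B3LYP-D3(BJ)/def2-SVP, in the gas phase, counted from the minimum at the reactant end of the path. 45.8 kcal/mol is the barrier, +4.0 kcal/mol the reaction energy. At the saddle point H9-H3 measures 1.10 Å (bond order 0.40), H9-C9 measures 1.49 Å (bond order 0.48) and C3-H3 measures 1.52 Å (bond order 0.46). There the three forming and breaking bonds have come 46% of their way on the mean; in its class, 128 steps computed alike, the median is 47% and eight of ten lie between 45% and 55%: this step lies at the lower edge of that span, within a point of its end. Cut in two at their median reaction energy, +10.1 kcal/mol, these steps part so: the less uphill half has its saddle points at a median of 45%, the other half at 48%: in this class the bonds have come less far at the saddle points of the less uphill steps; this step is of the less uphill half. Beside two other classes computed alike, from the most downhill on, each with its median reaction energy and the median of how far the bonds have come at its saddle points: a 1,3-dipolar cycloaddition of a sulfine (a thiocarbonyl oxide) to an alkyne, 405 steps: -57.5 kcal/mol, 30%; a loss of carbon dioxide from a beta-lactone ([2+2] cycloreversion to an alkene), 142 steps: -14.7 kcal/mol, 59%; this step's class, 128 steps: +10.1 kcal/mol, 47%. On a next step of this step's class allow for 8 points to either side of the class's median: eight of ten or more of its steps lie within that; less far the less uphill that next step is. At the more reliable ωB97M-V/def2-TZVP the median reaction energy for the 1,3-dipolar cycloaddition of a sulfine to an alkyne would be about -50 kcal/mol in place of -57.5 kcal/mol.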